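I start with what is drawn: `CO/[CH:6]=[CH:9]/[CH:1]=[CH2:5].CCOC(=O)[C:3]#[CH:2]>>CCOC(=O)[C:3]1=[CH:2][CH2:5][CH:1]=[CH:9][C@@H:6]1OC`. A methoxy group sits on C6, the end of the chain C6, C9, C1, C5. C5 is a bare methylene end. An ethyl ester group sits on C3. C2 carries one hydrogen. Two bonds form: C5-C2 and C6-C3. The ring in the product has six atoms. C1-C9 rises to a double bond. C5-C1 drops to a single bond. C9-C6 drops to a single bond. C2-C3 drops from a triple to a double bond.

The step drawn here, read from left to right, is a Diels-Alder reaction with an alkyne as the dienophile.

Turning an acyl group about its bond to the alkyne carbon can give more than one saddle point, and only one of them is given here, so its barrier is not shown to be the lowest; in a check of twelve reactions of ester and ketone alkynes (b3lyp-d3bj with def2-svp, three starts each, one group turned) two or three were found, the next about as high as the lowest on ten.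

What should the climb be? The forecaster reasoned that a bare diene and an unactivated alkyne would sit fairly high. It reasoned that the push-pull pairing of the methoxy and ester groups would pull the barrier down from there. The forecaster argued that the linear alkyne carbons should have to bend, and that this should cost something against an activated alkene. It assumed a further cost for the s-cis form of the diene. The forecaster concluded that these terms would settle the electronic barrier.

Then the end of the step. The forecaster expected a strongly exothermic reaction. It reasoned that two pi bonds would be traded for two new sigma bonds. The forecaster thought that an alkyne partner would release more than an alkene, on the mistaken ground that a strong component of the triple bond would go into sigma bonding; the pi bond that an alkyne gives up is in fact weaker than an alkene's. It reasoned that leaving out zero-point and thermal corrections would push the value further negative.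

I commit to one convention: here the level is ωB97M-V/def2-TZVP//B3LYP-D3(BJ)/def2-SVP in the gas phase, energies are told in electronic energy and a barrier is measured from the separated molecules, save where something else is named.

I begin the climb with a barrier of 16.3 kcal/mol at ωB97M-V/def2-TZVP//B3LYP-D3(BJ)/def2-SVP in the gas phase, in electronic energy, above the separated molecules. On that climb, the blind forecast of 18.0 kcal/mol for the barrier in electronic energy above the separated molecules at ωB97M-V/def2-TZVP//B3LYP-D3(BJ)/def2-SVP in the gas phase was 1.7 kcal/mol too high, which counts as a hit.

Zero-point energy comes in next, and I note a barrier of 17.6 kcal/mol at ωB97M-V/def2-TZVP//B3LYP-D3(BJ)/def2-SVP in the gas phase, in electronic energy with zero-point energy, above the separated molecules. Enthalpy is my next stop, where I write down a barrier of 17.0 kcal/mol at ωB97M-V/def2-TZVP//B3LYP-D3(BJ)/def2-SVP in the gas phase, in enthalpy, above the separated molecules. Free energy brings a barrier of 30.7 kcal/mol at ωB97M-V/def2-TZVP//B3LYP-D3(BJ)/def2-SVP in the gas phase, in free energy (harmonic, 1 atm), above the separated molecules. Going from electronic energy to free energy (harmonic, 1 atm) at B3LYP-D3(BJ)/def2-SVP in the gas phase raises the barrier, counted from the separated molecules, by 14.4 kcal/mol.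

Now the soft vibrations. The treatment of low modes after Grimme gives each vibration an entropy between that of a harmonic oscillator and that of a free rotor, the softer the vibration the closer to the rotor, while zero-point energy and enthalpy stay harmonic. With those low modes I have a barrier of 31.5 kcal/mol at ωB97M-V/def2-TZVP//B3LYP-D3(BJ)/def2-SVP in the gas phase, in free energy (low modes after Grimme, 1 atm), above the separated molecules.

Now the standard state. I move it and arrive at a barrier of 29.7 kcal/mol at ωB97M-V/def2-TZVP//B3LYP-D3(BJ)/def2-SVP in the gas phase, in free energy (low modes after Grimme, 1 M), above the separated molecules. The harmonic modes at that standard state give a barrier of 28.8 kcal/mol at ωB97M-V/def2-TZVP//B3LYP-D3(BJ)/def2-SVP in the gas phase, in free energy (harmonic, 1 M), above the separated molecules.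

That leaves where the step leads. The path closes on a reaction energy of -62.9 kcal/mol at ωB97M-V/def2-TZVP//B3LYP-D3(BJ)/def2-SVP in the gas phase, in electronic energy, between the minima at the two ends of the path. I also have a reaction energy of -60.8 kcal/mol at B3LYP-D3(BJ)/def2-SVP in the gas phase, in electronic energy, between the minima at the two ends of the path. The separate molecules show a reaction energy of -65.2 kcal/mol at ωB97M-V/def2-TZVP//B3LYP-D3(BJ)/def2-SVP in the gas phase, in electronic energy, between the separate, relaxed molecules of the two sides. The blind forecast of -50.0 kcal/mol for the reaction energy in electronic energy between the separate, relaxed molecules of the two sides at ωB97M-V/def2-TZVP//B3LYP-D3(BJ)/def2-SVP in the gas phase was 15.2 kcal/mol too high.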